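Which bonds have to be made and broken in `O=C[c:3]1nc[cH:9][n:6][n:2]1.CC(=O)c1ccc([C:7]#[CH:4])cc1>>CC(=O)c1ccc(-[c:7]2[cH:9]cn[c:3](C=O)[cH:4]2)cc1.[N:6]#[N:2]`? C3-C4 and C9-C7 form, and C3-N2 and N6-C9 break. Read the labels with me. In `O=C[c:3]1nc[cH:9][n:6][n:2]1` you have a six-membered ring with three nitrogens. C3 carries the aldehyde group and is bonded to N2, N2 is bonded to N6, and N6 is bonded to C9, a ring carbon bearing hydrogen. C4 and C7 are the two alkyne carbons of `[CH:4]#[C:7]c1ccc(C(C)=O)cc1`: C4 bears hydrogen and C7 bears the acetylphenyl group.

So what leaves the ring? N2 and N6 go off as a pair, as `[N:6]#[N:2]`, and N2-N6 becomes its triple bond. What stays? The remaining four ring atoms join C4 and C7 in the new six-membered ring of `CC(=O)c1ccc(-[c:7]2[cH:9]cn[c:3](C=O)[cH:4]2)cc1`, with the aldehyde group on C3 and the acetylphenyl group on C7. C4-C7, a triple bond in the alkyne, becomes a ring bond.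

As drawn, from left to right, this step is a Diels-Alder reaction of a triazine or pyridazine with an alkyne in which dinitrogen leaves in the same kinetic step. From the saddle point the path followed at this level leads down to the aromatic ring and dinitrogen and passes the bicyclic adduct's geometry without stopping at a minimum.

The saddle point and the minima on both sides were optimised at B3LYP-D3(BJ)/def2-SVP, and each of the other levels here is a single point on those structures. Two questions are open now. How high is the barrier? And how far does its number differ from level to level?

Before any energy, a convention: unless the sentence names something else, read every energy as electronic energy at B3LYP-D3(BJ)/def2-SVP in the gas phase and every barrier as measured from the separated molecules. Take the shifts, one level at a time. What does the first of the other levels do? In the calculation, going from B3LYP-D3(BJ)/def2-SVP to M06-2X/6-311+G(d,p)//B3LYP-D3(BJ)/def2-SVP, in electronic energy in the gas phase, raises the barrier, counted from the separated molecules, by 1.9 kcal/mol. And the second? Here, going from B3LYP-D3(BJ)/def2-SVP to ωB97M-V/def2-TZVP//B3LYP-D3(BJ)/def2-SVP, in electronic energy in the gas phase, raises the barrier, counted from the separated molecules, by 3.1 kcal/mol. Now the third: going from B3LYP-D3(BJ)/def2-SVP to ωB97X-D/def2-SVP//B3LYP-D3(BJ)/def2-SVP, in electronic energy in the gas phase, raises the barrier, counted from the separated molecules, by 3.6 kcal/mol.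

With the shifts in hand, what are the barriers themselves? Taking the levels in the same order, keeping the structures of the saddle point and of the minima on both sides as B3LYP-D3(BJ)/def2-SVP gave them, the barrier in electronic energy above the separated molecules in the gas phase is 19.3 kcal/mol at B3LYP-D3(BJ)/def2-SVP, 21.2 kcal/mol at M06-2X/6-311+G(d,p), 22.4 kcal/mol at ωB97M-V/def2-TZVP and 22.9 kcal/mol at ωB97X-D/def2-SVP.

Now look at the two ends of the path. What separates the molecules on the left of the arrow from those on the right? The step has a -104.3 kcal/mol reaction energy between the separate, relaxed molecules of the two sides, in electronic energy at B3LYP-D3(BJ)/def2-SVP in the gas phase. Next comes a -105.6 kcal/mol reaction energy between the separate, relaxed molecules of the two sides, in electronic energy at M06-2X/6-311+G(d,p)//B3LYP-D3(BJ)/def2-SVP in the gas phase. After that you have a -106.4 kcal/mol reaction energy between the separate, relaxed molecules of the two sides, in electronic energy at ωB97M-V/def2-TZVP//B3LYP-D3(BJ)/def2-SVP in the gas phase. The final entry is a -106.4 kcal/mol reaction energy between the separate, relaxed molecules of the two sides, in electronic energy at ωB97X-D/def2-SVP//B3LYP-D3(BJ)/def2-SVP in the gas phase.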